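Begin at the reactant end of the path, where two separate molecules stand and each bond is still as drawn. The reaction reads `[CH:9]#[N+:4][CH2-:5].CC(=O)N(C)C[C:2]#[CH:6]>>CC(=O)N(C)C[C:2]1=[CH:6][CH2:5][N:4]=[CH:9]1`. The step drawn here, read from left to right, is a 1,3-dipolar cycloaddition of a nitrile ylide to an alkyne.

What can the drawing itself vouch for? The nitrile ylide `[CH:9]#[N+:4][CH2-:5]` is a chain of three heavy atoms: C9 carries one hydrogen and a triple bond to N4, N4 bears the formal positive charge, and C5, a methylene end joined to N4 by a single bond, bears the formal negative charge. The alkyne `[CH:6]#[C:2]CN(C)C(C)=O` has C6 as its terminal carbon, with one hydrogen, and C2 as its inner carbon. C2 carries a methylene group that leads to a nitrogen bearing a methyl group and an acetyl group.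

Which atoms have to meet? On the right of the drawing C9 is bonded to C2 and C5 to C6: C9-C2 forms and C5-C6 forms. The product `CC(=O)N(C)C[C:2]1=[CH:6][CH2:5][N:4]=[CH:9]1` holds a five-membered ring. Its members, read around, are C2, C6, C5, N4 and C9. C2-C6 and C9-N4, drawn triple on the left, are drawn double in that ring.

A drawing gives no distances and no energies, so those have to come from the calculation, and a sceptic wants the terms fixed at the outset. Throughout, energies are given in electronic energy at B3LYP-D3(BJ)/def2-SVP in the gas phase and a barrier is counted from the complex of the two partners, unless something else is named. Bond orders are Wiberg bond orders in the IAO basis.

Where on the path, then, does the transition state lie? The transition state comes at 26% of the stretch of the path in which the bonds change.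

At that place, what do C9-C2 and C5-C6 measure, and where does the energy stand? 26% into the stretch of the path in which the bonds change, the electronic energy at B3LYP-D3(BJ)/def2-SVP in the gas phase stands at 10.5 kcal/mol above the complex of the two partners; C9-C2 is 2.39 Å long (bond order 0.21), C5-C6 is 2.55 Å long (0.20).

How high is the barrier, and what does a second level of theory make of it? The calculation gives a 10.5 kcal/mol barrier at B3LYP-D3(BJ)/def2-SVP in the gas phase, in electronic energy, above the complex of the two partners, set beside an 11.5 kcal/mol barrier at ωB97M-V/def2-TZVP//B3LYP-D3(BJ)/def2-SVP in the gas phase, in electronic energy, above the complex of the two partners.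

Is this transition state early or late, when the two forming bonds are judged by their bond orders? At the transition state the two forming bonds stand, on average, at 19% of their change in bond order; under 40% counts as early and over 60% as late, so it is early; the per cent of the stretch measures something else, the place on the way.

Along the path the bonds change in one stage.

Stay with C9-C2 and C5-C6 for one more look. At the close of the stretch, how far have they come? 99% into the stretch of the path in which the bonds change, the electronic energy at B3LYP-D3(BJ)/def2-SVP in the gas phase stands at 75.0 kcal/mol below the complex of the two partners; C9-C2 is 1.54 Å long (bond order 1.03), C5-C6 is 1.69 Å long (0.96).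

Note that the path goes on beyond the point at 99% of that stretch: the energy there is still 12.8 kcal/mol above the minimum at the product end of the path. The calculation finds a reaction energy of -87.8 kcal/mol at B3LYP-D3(BJ)/def2-SVP in the gas phase, in electronic energy, between the minima at the two ends of the path.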